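Two bonds have to be made in `CC[C:6](C)=[N+:5]=[N-:1].O=C(C(F)(F)F)[CH:4]=[CH2:7]>>CC[C@:6]1(C)[N:5]=[N:1][C@H:4](C(=O)C(F)(F)F)[CH2:7]1`: C6-C7 and N1-C4. Nothing has to be broken outright, but two double bonds give way: C6-N5 drops to a single bond and C7-C4 drops to a single bond. The step drawn here, read from left to right, is a 1,3-dipolar cycloaddition of a diazo compound to an alkene. The diazo compound is `CC[C:6](C)=[N+:5]=[N-:1]`. Its C6 is a carbon with no hydrogen on it, carrying a methyl group and an ethyl group, and it is double-bonded to N5. N5 carries the formal plus charge and is double-bonded to the end nitrogen, N1, which carries the formal minus charge. The alkene is `[CH2:7]=[CH:4]C(=O)C(F)(F)F`. It is a vinyl ketone: C7 is the bare methylene end, with two hydrogens, and C4 is the inner alkene carbon, with one hydrogen and the ketone carbonyl, whose other side carries a trifluoromethyl group. The labels pair the ends: the carbon of the diazo compound goes to the methylene end, and the end nitrogen goes to the carbon bearing the ketone. At the saddle point the reacting atoms form a ring of five atoms, and the ketone carbonyl is s-cis to the reacting C7-C4 double bond. The product `CC[C@@:6]1(C)[CH2:7][C@@H:4](C(=O)C(F)(F)F)[N:1]=[N:5]1` has a new ring of five atoms, C6, N5, N1, C4 and C7, with no formal charges. In it C6 bears the methyl and ethyl groups and has single bonds to N5 and C7; C4 bears its hydrogen and the ketone and has single bonds to N1 and C7; and N5-N1 is drawn as a double bond, as it was in the diazo compound. Electronic energies in the gas phase, barriers from the complex of the two partners; both levels on geometries from B3LYP-D3(BJ)/def2-SVP. A complex of the two molecules lies 9.8 kcal/mol below them at B3LYP-D3(BJ)/def2-SVP, and the saddle point 5.3 kcal/mol below them: counted from the separated molecules the barrier would be negative, so the barriers here count from the complex. The depth of the complex is no sharp number here: in a double-zeta basis close partners borrow each other's basis functions, and that lowers both the complex and the transition state by a few kcal/mol against the separated molecules. Between B3LYP-D3(BJ)/def2-SVP and B3LYP-D3(BJ)/def2-TZVP this step's barrier moves by 0.0 kcal/mol: from 4.5 kcal/mol to 4.5 kcal/mol. Among the 674 steps of its class computed alike the median move is +1.0 kcal/mol; between +0.4 kcal/mol and +1.7 kcal/mol lie eight of ten: this step lies under the lower end of that span. A next step of this class computed alike: its barrier at B3LYP-D3(BJ)/def2-SVP plus the class's median, give or take 0.7 kcal/mol, is what to expect at B3LYP-D3(BJ)/def2-TZVP: it held in eight of ten or more of these steps. For this step the sum is 5.5 kcal/mol and the barrier at B3LYP-D3(BJ)/def2-TZVP 4.5 kcal/mol: 1.0 kcal/mol apart, outside the allowance; with nothing added the two barriers lie 0.0 kcal/mol apart; this step is one of the 674 steps counted.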